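Look at `CC[N:3]=[N+:7]=[N-:6].CC[C:2](C)=[CH2:1]>>CC[N:3]1[N:7]=[N:6][CH2:1][C@@:2]1(C)CC` and name what has to happen: N3-C2 forms, N6-C1 forms, N3-N7 drops to a single bond, and C2-C1 drops to a single bond. As drawn, from left to right, this step is a 1,3-dipolar cycloaddition of an azide to an alkene. Does any bond break outright? As drawn, none does. And N7-N6? You see it drawn as a double bond on both sides of the arrow.

Now take the molecules in turn. What is the left-hand partner? It has an ethyl group on N3, and N3 is one end of a chain of three nitrogens, N3, N7 and N6. N7 carries the formal positive charge, N6 carries the formal negative charge, and N3 is formally neutral. The other partner is an alkene with two unlike ends. C1 is a methylene end with its two hydrogens. C2 carries a methyl group and an ethyl group, and it has no hydrogen.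

Which atom meets which? Read the labels: N3, the nitrogen with the ethyl group, meets the substituted carbon C2, and the terminal nitrogen N6 meets the methylene end C1. At the saddle point the reacting atoms form a ring of five atoms: N3, N7, N6, C1 and C2.

What is new in the product? It has a five-membered ring, and no atom in it carries a formal charge. N3 now bears its ethyl group, N7 and C2. C1 keeps its two hydrogens and is now joined to N6. C2 bears N3, C1, a methyl group and an ethyl group, four different neighbours, and it is drawn with one configuration.

Geometries from B3LYP-D3(BJ)/def2-SVP; on them electronic energies in the gas phase, barriers from the separated molecules. -7.7 kcal/mol: by so much this step's barrier moves from B3LYP/def2-SVP, 22.0 kcal/mol, to B3LYP-D3(BJ)/def2-SVP, 14.3 kcal/mol. In its class, 443 steps computed alike, the same change comes to -7.8 kcal/mol in the median and to between -9.4 kcal/mol and -6.3 kcal/mol in eight of ten: this step lies inside that span. In eight of ten or more of these steps the class's median, added to the barrier at B3LYP/def2-SVP, gave the barrier at B3LYP-D3(BJ)/def2-SVP to within 1.6 kcal/mol: on a next step of the class computed alike allow for that much. This step's own sum, 14.2 kcal/mol, misses its barrier at B3LYP-D3(BJ)/def2-SVP by 0.1 kcal/mol: within the allowance.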